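`CO[C:3]([O:7][CH2:1][C:5](c1ccccc1)=[CH2:8])=[S:9]>>CO[C:3](=[O:7])[S:9][CH2:8][C:5](c1ccccc1)=[CH2:1]`

`COc1cccc([C:5](=[CH2:8])[CH2:1][O:7][C:3](OC)=[S:9])c1>>COc1cccc([C:5]([CH2:8][S:9][C:3](OC)=[O:7])=[CH2:1])c1`

The pair shown is made of two reactions of a single class: from left to right as drawn, a [3,3] rearrangement of an O-allylic thiono compound to the S-allylic thiolo compound, drawn as one step each time.

The single change between the two structures lies on C5: the phenyl member has a phenyl group there, and the 3-methoxyphenyl member has a 3-methoxyphenyl group. On the left-hand side of each reaction stands the thiono compound: C3 is doubly bonded to S9 and singly bonded to O7, O7 is bonded to the methylene carbon C1, C1 is bonded to C5, and C5 is doubly bonded to the terminal methylene carbon C8. On the right-hand side stands the thiolo compound, in which the chain is attached through sulfur and C1 is the terminal methylene carbon. For both reactions alike, S9-C8 forms and O7-C1 breaks. In the same drawing, C3-O7 rises to a double bond, S9-C3 drops to a single bond, C1-C5 rises to a double bond and C5-C8 drops to a single bond. The changed group sits on C5 on each side. C5 is itself an atom whose bonds change, so the aromatic ring is bonded directly to such an atom. The ring carbon that bears the added methoxy group lies three bonds from C5 on each side, and the oxygen of that group is bonded to none of the atoms C1, C3, C5, O7, C8 and S9.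

Reaction energies are ranked with their signs, the more negative being the lower, and not ranked at 1.0 kcal/mol or less apart; the structures of reactants and products were optimised once, in the gas phase, and both media use them; the four reaction energies are electronic energies, computed at B3LYP-D3(BJ)/def2-SVP; both reaction energies are defined alike: the difference between the reactant and the product, each at its lowest located minimum, with the left-hand side subtracted.

The phenyl member's reaction energy in the gas phase amounts to -15.0 kcal/mol, the 3-methoxyphenyl member's to -16.5 kcal/mol, so that the 3-methoxyphenyl member lies 1.5 kcal/mol lower.

The phenyl member has a reaction energy of -14.7 kcal/mol in a conductor-like polarizable continuum model of toluene, the 3-methoxyphenyl member one of -16.2 kcal/mol: the 3-methoxyphenyl member is lower in reaction energy by 1.5 kcal/mol.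

The difference, the 3-methoxyphenyl member's reaction energy less the phenyl member's, is itself a reaction energy: that of a formal exchange, the 3-methoxyphenyl member's reaction run forwards and the phenyl member's run backwards.

On going from the gas phase to the conductor-like model of toluene the reaction energy of the phenyl member shifts by +0.3 kcal/mol, the one of the 3-methoxyphenyl member by +0.3 kcal/mol; the difference is -1.5 kcal/mol both times: unchanged to the tenth.

In this class, where 143 pairs of 121 reactions are counted, the median sizes are 0.2 kcal/mol for the shift of a reaction energy and 0.2 kcal/mol for the change of a difference; in eight pairs out of ten the change stays at 0.3 kcal/mol or less; 64 pairs can be ranked in the gas phase, and in the conductor-like model of toluene the ranking is unchanged in 57, reversed in none and lost, as too close, in 7; this pair was itself counted.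

For one more pair from the class, take the difference as it stands in the gas phase and use that value in the conductor-like model of toluene: eight pairs out of ten stay within 0.3 kcal/mol; the ranking is kept in 57 of 64 ranked pairs; in this class one reaction energy alone shifts no more than a difference changes: 0.2 kcal/mol against 0.2 kcal/mol in the median; what is measured is the change of medium, not the error of the continuum model.

The rule holds exactly here: the difference is the same to the tenth at both settings; and the 3-methoxyphenyl member keeps the lower reaction energy from the gas phase to the conductor-like model of toluene.

How often such an estimate holds was counted on some computed cases of the class; for further cases it may hold less often.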